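`CC(=O)[C:4]1=[CH:1][C@H:9](C)[C:2](=[O:5])[CH2:7]1>>CC(=O)[C:4](/[CH:1]=[CH:9]/C)=[CH2:7].[C-:2]#[O+:5]`

`C[C@H:9]1[CH:1]=[C:4](C=O)[CH2:7][C:2]1=[O:5]>>C/[CH:9]=[CH:1]/[C:4](C=O)=[CH2:7].[C-:2]#[O+:5]`

The two reactions drawn here belong to one class: read from left to right, each is a cheletropic loss of carbon monoxide from a cyclic ketone to a diene.

Both the acetyl member and the formyl member start from a five-membered carbocyclic ketone with one double bond in the ring. Going round the ring from the carbonyl carbon C2, which bears O5, the next atom is C9, a stereocentre carrying a methyl group and a hydrogen; then come C1 and C4, joined by the ring double bond; then the methylene carbon C7, which is bonded back to C2. In both reactions C9-C2 and C7-C2 break, and C2 departs with O5 as carbon monoxide. Across the four ring carbons left behind, C9-C1 rises to a double bond, C4-C7 rises to a double bond, and C1-C4 drops to a single bond; in the departing carbon monoxide, C2-O5 rises to a triple bond. The one group that differs stands on C4: an acetyl group in the acetyl member, a formyl group in the formyl member. C4 loses no bond in the drawing, and it stands next to C7, one of the two carbons that lose their bond to C2. The products are carbon monoxide and an open-chain diene in which C7 is a methylene end, C4 carries the acetyl or formyl group, and C9 keeps its methyl group and is no longer a stereocentre.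

For either member a barrier is the height above the reactant at its lowest located minimum; at 1.0 kcal/mol or less a gap counts as too close to call; the numbers compared are barriers at B3LYP-D3(BJ)/def2-SVP in the gas phase; each structure is optimised at B3LYP-D3(BJ)/def2-SVP, and the harmonic frequencies are computed on it at the same level; 298.15 K and 1 atm, ideal gas, are the conditions of the free energies.

In electronic energy the barrier is 50.5 kcal/mol for the acetyl member and 49.6 kcal/mol for the formyl member; with 0.9 kcal/mol between the two, the barriers are too close to call.

The acetyl member's barrier stands at 47.3 kcal/mol and the formyl member's at 46.1 kcal/mol in free energy; the gap is 1.2 kcal/mol, and the lower barrier is the formyl member's.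

The acetyl member's barrier moves by -3.2 kcal/mol from electronic energy to free energy, the formyl member's by -3.5 kcal/mol; taken as the formyl member's barrier less the acetyl member's, the gap is -0.9 kcal/mol in electronic energy and -1.2 kcal/mol in free energy, a move of 0.3 kcal/mol.

Taking the counted pairs of the class together, 320 pairs of 264 reactions, the sizes of the moves have these medians: 3.0 kcal/mol for a barrier, 0.3 kcal/mol for a gap; for eight of ten gaps the move is 0.8 kcal/mol or less; where the gap is called in electronic energy, in 131 pairs, the order holds in free energy in 111, turns in none and is too close to call in 20; the count takes in this pair too.

With a further pair of the class in view, what the gap is in electronic energy serves as the estimate in free energy, and eight of ten stay within 0.8 kcal/mol of that; against a gap's 0.3 kcal/mol, a barrier's own median move is 3.0 kcal/mol: twice as much or more; the 0.8 kcal/mol comes from the spread of the gaps' moves and says nothing of the error of the harmonic treatment.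

With 0.3 kcal/mol, the move of this pair's gap lies within the allowance of 0.8 kcal/mol; and an order that cannot be called in electronic energy is called in free energy: the lower barrier is the formyl member's.

How often such an estimate holds was counted on some computed cases of the class; for further cases it may hold less often.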